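`C/[N+:8]([O-:7])=[CH:1]/c1cccs1.COC(=O)OC[C:5]#[CH:3]`

How far along its path does the saddle point of this nitrone and alkyne step lie, and does it stand where the others of its class stand?

Begin with the ring of atoms in which the bonds change: at the saddle point the reacting atoms C1, C5, C3, O7 and N8 form a ring of five atoms, and the reaction that brings them there is `C/[N+:8]([O-:7])=[CH:1]/c1cccs1.COC(=O)OC[C:5]#[CH:3]>>COC(=O)OC[C:5]1=[CH:3][O:7][N:8](C)[C@@H:1]1c1cccs1`. The step drawn here, read from left to right, is a 1,3-dipolar cycloaddition of a nitrone to an alkyne.

Take the two molecules on the left one at a time. The nitrone `C/[N+:8]([O-:7])=[CH:1]/c1cccs1` offers a chain of three atoms, C1, N8 and O7. C1 and N8 are joined by a double bond, N8 carries a formal positive charge, and O7 carries a formal negative charge. N8 also bears a methyl group. C1 bears one hydrogen and a thiophene ring, joined through the ring carbon next to its sulfur.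

The alkyne `COC(=O)OC[C:5]#[CH:3]` offers the two carbons of its triple bond, C5 and C3. C3 is the terminal carbon and bears one hydrogen. C5 bears a methylene group, and the oxygen on that methylene belongs to a methyl carbonate group.

Now read across the arrow. Two bonds form: C1-C5 joins the substituted carbon of the nitrone to the inner carbon of the alkyne, and O7-C3 joins the nitrone oxygen to the terminal carbon. C1-N8 drops to a single bond. C5-C3, a triple bond on the left, is a double bond on the right.

The product `COC(=O)OC[C:5]1=[CH:3][O:7][N:8](C)[C@@H:1]1c1cccs1` has a five-membered ring that runs C1, C5, C3, O7, N8 and back to C1, and as drawn it carries no formal charges. Each atom keeps its group: C1 holds its hydrogen and the thiophene ring and is drawn as a stereocentre, C5 holds the methylene with the carbonate group, C3 holds its hydrogen, and N8 holds its methyl group.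

A path leads from the saddle point down to both ends of this step, and it places the saddle point between these structures.

Counted from the complex of the two partners, the energies are electronic, at B3LYP-D3(BJ)/def2-SVP in the gas phase; how far a bond has come is measured by the share made of its change in Wiberg bond order from end to end of the path. This step's barrier is 20.2 kcal/mol and its reaction energy -35.1 kcal/mol. The saddle point has C1-C5 at 2.23 Å (bond order 0.32) and O7-C3 at 1.99 Å (bond order 0.39). There the two forming bonds have come 34% of their way on the mean; in its class, 228 steps computed alike, the median is 31% and eight of ten lie between 28% and 33%: this step lies at the upper edge of that span, within a point of its end. Of these steps the half with a reaction energy of -43.2 kcal/mol or under has its saddle points at a median of 29%, the other half at 32%: in this class the bonds have come less far at the saddle points of the more downhill steps; this step is of the less downhill half. Its class beside two others computed alike, in the order of their median reaction energies; each gives that median and the median of how far the bonds have come at the saddle points: this step's own class, 228 steps: -43.2 kcal/mol, 31%; 32 steps of the kind a cycloreversion of a primary ozonide to a carbonyl oxide and a carbonyl compound: -10.1 kcal/mol, 54%; 485 steps of the kind a cheletropic loss of sulfur dioxide from a 3-sulfolene to a diene: +1.0 kcal/mol, 54%. On a next step of this step's class allow for 3 points to either side of the class's median: eight of ten or more of its steps lie within that; less far the more downhill that next step is. At the more reliable ωB97M-V/def2-TZVP the median reaction energy for the cheletropic loss of sulfur dioxide from a 3-sulfolene to a diene would be about +14 kcal/mol in place of +1.0 kcal/mol.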